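`N1(Cc2c[cH:4][c:5]([N:8]3[CH2:6][CH2:3][N:2]([CH2:1][CH2:7]3)C(C)=O)cc2F)S([C@@H](c2ccsc2)CC[C@@H]1C)(=O)=O`

A: Next to the moving part sit an acetyl group on N2 and a fluorinated benzene ring on N8, joined through the bond N8-C5.

B: The whole molecule is `N1(Cc2c[cH:4][c:5]([N:8]3[CH2:6][CH2:3][N:2]([CH2:1][CH2:7]3)C(C)=O)cc2F)S([C@@H](c2ccsc2)CC[C@@H]1C)(=O)=O`. The moving part is the ring C3-C6-N8-C7-C1-N2, with C1 and C3 bonded to N2, and C6 and C7 bonded to N8. Across the benzene ring from N8, a benzyl carbon leads to a sulfonyl ring that carries a thiophene.

A: What happens here is a piperazine ring leaving its chair.

B: The calculation came after a blind forecast, made from the drawing and the motion alone.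

A: The forecaster saw two unusual nitrogens in the ring. N2, with its acetyl group, had its lone pair delocalised into the carbonyl and sat almost planar, which removed much of the torsional stiffness around its bonds to C1 and C3. N8 was partly flattened by conjugation with the aryl ring, and the forecaster reasoned that leaving the chair pushed the C6 and C7 bonds through partial eclipsing, while N8 could pyramidalise or flatten cheaply to compensate. The sulfonyl-bearing benzyl portion lay far away, para to N8, and the fluorine was a weak influence, so neither was given much weight. The forecaster started from an all-carbon ring of the same size, then trimmed both its barrier and the energy of its twist form, reasoning that shorter carbon-nitrogen bonds and two flattened nitrogens eased the eclipsing, but was mistaken about the shorter bonds, which bring eclipsed groups closer together.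

B: A neural network potential named OrbMol v2 gave both geometries and energies. The path was followed from the first minimum to the second.

A: The potential mimics ωB97M-V/def2-TZVPD.

B: What is the barrier?

A: Gas-phase electronic energy is meant, counted from the first minimum. The path crosses a saddle point 7.9 kcal/mol above the start.

B: The path was traced from one starting conformer.

A: The two minima are a chair and a twist-boat. The ring's puckering amplitude goes from 0.55 Å in the chair to 0.59 Å at the top of the barrier and to 0.71 Å in the twist-boat. The tilt about N8-C5, counted from flat, measures about 5° at the top of the barrier.

B: The end lies 2.5 kcal/mol above the start. The twist-boat faces a return barrier of 5.4 kcal/mol.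

A: How did the forecast fare?

B: On the barrier the forecaster said 9.5 kcal/mol, which is 1.6 kcal/mol too high. For the end minus the start the forecast was 5.0 kcal/mol, 2.5 kcal/mol too high.

A: This is the first leg of a ring inversion; the way on to the other chair was not computed.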